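The forecaster could see the two drawn molecules, the four bonds that change, and the method and medium of the calculation; it could see no energy, no length and no bond order. As drawn, partner A is `[CH3:8]O`, which bears H8 and C8, and partner B is `[H]/N=[CH:5]\[O:3]N`, which bears O3 and C5. In partner A, C8 carries the hydroxyl group and the hydrogen H8. In partner B, C5 is the carbon of the imine group, and O3 links it to an amino group. The products are `[H]/N=[CH:5]\[CH2:8]O` and `N[OH:3]`. C8-C5 forms and O3-H8 forms, while C8-H8 breaks and C5-O3 breaks. The atoms C8, H8, O3 and C5 therefore make up a ring of four atoms at the saddle point.

The forecaster reasoned that two sigma bonds would be exchanged for two others across this tight ring. It reasoned that four partial bonds could not all overlap well at once, and that the hydrogen would have to bridge in an awkward position. The bond from C8 to H8 was thought to be strong and poorly polarised, so the exchange should be costly. The forecaster judged that the substituents would give some help only. In the forecaster's view the hydroxyl group would weaken the bond to H8, and the nitrogen on O3 would make that oxygen an acceptable receiver of hydrogen and a tolerable leaving group. The forecaster assumed that C5 would be electrophilic enough to take up the new bond to carbon. It expected no special stabilisation for a neutral exchange without a surrounding medium, so the barrier should lie above those of ordinary polar additions. For the geometry the forecaster pictured all four bonds at a like stage of change. The bond from C5 to O3 should then be clearly stretched, and H8 should sit roughly midway between C8 and O3. The forecaster concluded that the transition state would be central.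

The geometry comes before the energy. In the optimised reactant complex, partner B has C5-O3 at 1.38 Å at the reactant end of the path. The saddle point shows C5-O3 at 2.06 Å at the transition state. For this bond, the forecast of 1.95 Å for C5-O3 was 0.11 Å too short, which counts as a hit. The hydrogen is the next question. It starts with C8-H8 at 1.11 Å at the reactant end of the path, and the saddle point has C8-H8 at 1.32 Å at the transition state and O3-H8 at 1.44 Å. The forecast of 1.30 Å for O3-H8 was 0.14 Å too short, which counts as a hit. The carbon-carbon contact of the ring appears as C8-C5 at 2.14 Å. The motion across the saddle point belongs to a single imaginary frequency of 1344i cm-1. Within that mode, of the stretching of the four forming and breaking bonds in the imaginary mode, O3-H8 makes up 56%, and of the stretching of the four forming and breaking bonds in the imaginary mode, C8-H8 makes up 43%.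

How the energy is counted has to be fixed next: barriers are counted from the complex of the two partners; unless something else is named they are given in electronic energy, in the gas phase, at ωB97M-V/def2-TZVP//B3LYP-D3(BJ)/def2-SVP. The calculation yields a barrier in electronic energy above the complex of the two partners at ωB97M-V/def2-TZVP//B3LYP-D3(BJ)/def2-SVP in the gas phase that comes to 88.2 kcal/mol. On the height of this step, the blind forecast of 58.0 kcal/mol for the barrier in electronic energy above the complex of the two partners at ωB97M-V/def2-TZVP//B3LYP-D3(BJ)/def2-SVP in the gas phase was 30.2 kcal/mol too low. The two ends of the path are separated by a reaction energy in electronic energy between the minima at the two ends of the path at ωB97M-V/def2-TZVP//B3LYP-D3(BJ)/def2-SVP in the gas phase that comes to -1.7 kcal/mol.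

What remains is how far each bond has come at the saddle point. Here by bond order is meant the Wiberg bond order in the IAO basis, by charge the IAO charge, at B3LYP-D3(BJ)/def2-SVP. Of the breaking bonds, C5-O3 stands at 74% of its change in bond order at the transition state, and C8-H8 stands at 55% of its change in bond order. Of the forming bonds, C8-C5 stands at 29% of its change in bond order, and O3-H8 stands at 26% of its change in bond order. By this measure the bonds are less alike in their stage of change than the forecaster pictured, with breaking ahead of forming. On average the four forming and breaking bonds stand at 46% of their change in bond order. As to where the saddle point lies on the path, the blind forecast that the transition state would be central holds: the saddle point is central.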